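A: Looking at `C[Si](C)(C)O/[CH:8]=[CH:4]\[CH2:6][O:3][C:9]#[N:7]>>C[Si](C)(C)O[C@@H:8]([CH:4]=[CH2:6])[N:7]=[C:9]=[O:3]`, which atoms change their partners, and what does each side contain?

B: Take the reacting atoms one at a time, beginning with what they carry. C8 is an alkene carbon bearing one hydrogen and the trimethylsilyloxy group. C4, its alkene partner, bears one hydrogen and links to C6. C6 is a methylene carbon bonded to O3, and O3 carries the cyano group, with C9 triple-bonded to N7.

As drawn, from left to right, this step is a [3,3]-sigmatropic rearrangement of an allylic cyanate or thiocyanate to an isocyanate or isothiocyanate.

The left side is one molecule, an allylic cyanate. Its double bond is drawn cis: the trimethylsilyloxy group and C6 stand on the same side of it. The right side is also one molecule, an isocyanate. The new bond is N7-C8, and O3-C6 is lost. C4-C8 drops to a single bond, and C6-C4 rises to a double bond, giving a vinyl group with C6 as its methylene end. C9-O3 rises to a double bond, while N7-C9, triple on the left, is double on the right. On the right, C8 holds four different partners: hydrogen, the silyloxy oxygen, N7 and C4. It is a stereocentre, with its configuration as drawn.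

The energies are electronic, in the gas phase; both levels are run on one set of geometries, from B3LYP-D3(BJ)/def2-SVP; by reaction energy is meant the difference between the reactant and the product, each at its lowest located minimum.

For this step the calculation gives a reaction energy of -24.3 kcal/mol at B3LYP-D3(BJ)/def2-SVP and of -23.2 kcal/mol at ωB97M-V/def2-TZVP; that is a shift of +1.1 kcal/mol.

For this class (378 counted steps), the same change of level shifts the reaction energy by +5.6 kcal/mol in the median, by +2.3 kcal/mol to +8.8 kcal/mol in eight of ten; among those counted, this step lies under that span.

For a further step of this class, the class's rule gives that step's reaction energy at ωB97M-V/def2-TZVP as the one at B3LYP-D3(BJ)/def2-SVP plus 5.6 kcal/mol, allowing 3.3 kcal/mol (how far that span reaches from its median); that margin is on the change of level alone.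

Applied to this step, the rule turns -24.3 kcal/mol into -18.7 kcal/mol (plus 5.6 kcal/mol), against -23.2 kcal/mol at ωB97M-V/def2-TZVP, a gap of 4.5 kcal/mol, outside the margin.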